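`C[CH:7](O)[CH2:1][CH:5]=[N+:4]=[CH-:6]`

C7-C6 has to be made and C7-C1 has to be broken in `C[CH:7](O)[CH2:1][CH:5]=[N+:4]=[CH-:6]>>C[CH:7](O)/[CH:6]=[N:4]\[CH:5]=[CH2:1]`. In this step, as in every member of its class, a carbon-carbon bond forms, a carbon-carbon bond breaks, a carbon-carbon single bond becomes a double bond and a carbon-nitrogen double bond becomes a single bond; the members are steps that start from one molecule, all from a public data set and recomputed here. The class takes in which changing bonds share an atom and leaves out all else in a structure; in size the members go up to 9 non-hydrogen atoms. The reactant is one open chain. At one end stands a cumulated carbon-nitrogen-carbon unit: C6 is a terminal carbon with one hydrogen and the formal negative charge, double-bonded to N4, which carries the formal positive charge and is double-bonded in turn to C5. C5 bears one hydrogen and links this unit to C1, a methylene carbon. C1 is bonded to C7, and C7 carries a methyl group, a hydroxyl group and one hydrogen. C7 is the atom shared by the bond being made and the bond being broken. C5-C1 rises to a double bond, and C5-N4 drops to a single bond. The product is a neutral open chain. In it C7, with its methyl group, hydroxyl group and hydrogen, is bonded to C6, and C6 bears one hydrogen besides. N4 now carries a vinyl group made of C5 and C1, with C1 as the methylene end. The two barriers are taken from the minimum at the reactant end of the path; one level serves throughout, B3LYP-D3(BJ)/def2-SVP in the gas phase, for geometries and harmonic frequencies too; in this class one molecule passes through the saddle point. Vibrations keep half a quantum each even at absolute zero: the zero-point energy; its change on the way to the saddle point goes into the barrier. This step's barrier is 58.1 kcal/mol in electronic energy and 56.1 kcal/mol with zero-point energy: a correction of -2.0 kcal/mol. The class is counted over 35 steps: their median correction is -2.0 kcal/mol, and four in five of them fall between -2.3 kcal/mol and -0.6 kcal/mol; the step told here lies inside that range. On a further step of the class take 2.0 kcal/mol off the electronic barrier and keep a margin of 1.4 kcal/mol: that held in at least four of five counted steps. 58.1 kcal/mol less 2.0 kcal/mol leaves 56.1 kcal/mol; computed: 56.1 kcal/mol; the gap, 0.0 kcal/mol, lies inside the margin.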